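`CO[c:7]1[cH:1][cH:9]o[cH:3]1.O=C[CH:5]=[CH2:2]>>CO[C:7]1=[CH:1][C@H:9]2O[C@@H:3]1[CH2:2][C@@H:5]2C=O`

`CO[c:7]1[cH:1][cH:9]o[cH:3]1.COC(=O)[CH:5]=[CH2:2]>>COC(=O)[C@H:5]1[C@H:9]2O[C@H:3]([C:7](OC)=[CH:1]2)[CH2:2]1`

The pair shown is made of two reactions of a single class: from left to right as drawn, a Diels-Alder reaction each time.

Both the formyl member and the methoxycarbonyl member start from the same furan, a five-membered ring of C7, C1, C9, C3 and the ring oxygen, with a methoxy group on C7. On the left-hand side of each reaction it stands beside a separate alkene whose double bond runs from C5 to the methylene end, C2. On the right-hand side of each stands one molecule: a ring of six carbons, C9, C1, C7, C3, C2 and C5, with the furan oxygen bridging C3 and C9. Two bonds are new there, C9-C5 and C3-C2, and no bond is lost outright. C5-C2 drops to a single bond, as do C9-C1 and C7-C3, and C1-C7 rises to a double bond. The one group changed is the one on C5: a formyl group in the formyl member, a methoxycarbonyl group in the methoxycarbonyl member. On the left-hand side it sits on C5 as an alkene carbon, and on the right-hand side on C5 as a ring carbon bonded to C9 and C2. On either side that is an atom whose bonds change.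

Neither the kind of energy nor the medium changes: each number is an electronic reaction energy in the gas phase; at neither level is a structure relaxed again: reactants and products stand as optimised at B3LYP-D3(BJ)/def2-SVP; two reaction energies within 1.0 kcal/mol of each other are too close to call; otherwise the more negative one is named as the lower; either member's reaction energy is a difference between the separate, relaxed molecules of the two sides: right-hand side less left-hand side.

At M06-2X/def2-TZVP the formyl member shows a reaction energy of -15.6 kcal/mol, the methoxycarbonyl member one of -16.7 kcal/mol: the methoxycarbonyl member is lower in reaction energy by 1.1 kcal/mol.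

The reaction energies at ωB97M-V/def2-TZVP are -18.7 kcal/mol (the formyl member) and -20.1 kcal/mol (the methoxycarbonyl member): the methoxycarbonyl member is lower in reaction energy by 1.4 kcal/mol.

Subtracting the formyl member's reaction energy from the methoxycarbonyl member's gives the energy of a formal exchange: the methoxycarbonyl member's reaction forwards, the formyl member's backwards.

The shifts from M06-2X/def2-TZVP to ωB97M-V/def2-TZVP are -3.1 kcal/mol (the formyl member) and -3.4 kcal/mol (the methoxycarbonyl member); that takes the difference from -1.1 kcal/mol to -1.4 kcal/mol: a change of 0.3 kcal/mol.

For 3,579 pairs from 3,823 reactions of the class, signs aside, the median is 2.6 kcal/mol for a reaction energy's shift and 0.2 kcal/mol for a difference's change, and 0.4 kcal/mol bounds the change in eight pairs out of ten; ranking is possible at M06-2X/def2-TZVP for 2,149 pairs: at ωB97M-V/def2-TZVP the ranking comes out the same in 2,058, opposite in none, too close to call in 91; that count includes this pair.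

If the pair is a new one of this class, take the difference at ωB97M-V/def2-TZVP to be its value at M06-2X/def2-TZVP: within 0.4 kcal/mol of that value eight times out of ten; the lower member stays the lower in 2,058 of 2,149 pairs that can be ranked; the 0.2 kcal/mol of a difference compares with 2.6 kcal/mol for a reaction energy on its own: at least double; the 0.4 kcal/mol reflects how the differences scatter, not how accurate either level is.

This pair's own difference changes by 0.3 kcal/mol between the two settings, within the rule's 0.4 kcal/mol; the methoxycarbonyl member stays the lower member, at M06-2X/def2-TZVP and at ωB97M-V/def2-TZVP.

How often such an estimate holds was counted on some computed cases of the class; for further cases it may hold less often.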